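Notes to self on this step. The forecaster could see the structures, the bonds that change, the level, the medium and what was being asked, but no number of the calculation. Start with what it had.

The step as drawn: `[N-:1]=[N+:7]=[O:2].C[C:4]#[C:9]c1ccoc1>>C[c:4]1[o:2][n:7][n:1][c:9]1-c1ccoc1`.

The step drawn here, read from left to right, is a 1,3-dipolar cycloaddition of nitrous oxide to an alkyne.

Partner A is `[N-:1]=[N+:7]=[O:2]`, which bears N1, O2 and N7, and partner B is `C[C:4]#[C:9]c1ccoc1`, which bears C4 and C9.

Partner A is a chain of three atoms with N7 in the middle, and its two ends are N1 and O2. As drawn, N7 carries a positive formal charge and N1 a negative one. Partner B has a triple bond between C4 and C9. C4 carries a methyl group and C9 carries a furan ring. The ends of the chain meet the ends of the triple bond: O2 goes to C4 and N1 goes to C9. O2-C4 and N1-C9 are the two bonds that form. The product ring has five atoms: O2, N7, N1, C9 and C4.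

Now the forecaster's reasoning. Nitrous oxide should be a reluctant dipole, with frontier orbitals poorly matched to an ordinary alkyne. The forecaster reasoned that the dipole must bend out of linearity before bonding can begin. That distortion cost should carry the barrier, and the alkyne was expected to help only mildly. The forecaster inferred a free-energy barrier from these costs, counted from the weak complex of the partners.

For the bonds, the forecaster reasoned that the furan ring would push electron density along the triple bond toward C4. It thought C9 would then accept the nitrogen, which it took, probably mistakenly, for the nucleophilic end; in nitrous oxide that is usually the oxygen. On the forecaster's premise, N1 should be the better nucleophile, and C9 should be the better acceptor. The forecaster expected the N1-C9 distance to be clearly shorter than the O2-C4 distance. The forecaster pictured both bonds still short of their final lengths and the alkyne only partly bent. It concluded that the transition state would sit midway along the path.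

Now to the calculation. The path has a single stage, and the transition state carries a single imaginary frequency of 462i cm-1. In that mode, O2-C4 makes up 42% of the stretching of the two forming bonds in the imaginary mode, and N1-C9 makes up 58% of the stretching of the two forming bonds in the imaginary mode.

Distances next. The transition state has an O2-C4 distance of 2.16 Å at the transition state. The forecast of 2.45 Å for O2-C4 turned out 0.29 Å too long. The other forming bond shows an N1-C9 distance of 2.05 Å. The forecast of 2.05 Å for N1-C9 turned out exactly right, which counts as a hit. Where the path ends, the ring carries an O2-C4 distance of 1.34 Å at the product end of the path and an N1-C9 distance of 1.38 Å.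

How far have the bonds come? By bond order is meant the Wiberg bond order in the IAO basis, by charge the IAO charge, at B3LYP-D3(BJ)/def2-SVP. For the forming pair, the transition state carries a bond order of 0.26 for O2-C4 at the transition state and a bond order of 0.36 for N1-C9. The bonds inherited from the partners show a bond order of 1.43 for O2-N7, a bond order of 2.13 for N7-N1 and a bond order of 2.34 for C4-C9. O2-C4 stands at 23% of its change in bond order, and N1-C9 stands at 30% of its change in bond order. The two forming bonds have made 26% of their change in bond order on average. The blind forecast that the transition state would be central does not hold: the transition state is early.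

Charge flow across the pair: partner A has taken up 0.12 e of charge at the transition state, and partner B has given up 0.12 e of charge at the transition state.

On the frontier orbitals, the calculation places the HOMO of partner A at -9.4 eV at B3LYP-D3(BJ)/def2-SVP and the LUMO of partner A at -0.5 eV at B3LYP-D3(BJ)/def2-SVP. For the alkyne it places the HOMO of partner B at -6.1 eV at B3LYP-D3(BJ)/def2-SVP and the LUMO of partner B at -0.3 eV at B3LYP-D3(BJ)/def2-SVP. The gap from the HOMO of partner B to the LUMO of partner A at B3LYP-D3(BJ)/def2-SVP, 5.6 eV, is smaller than the gap from the HOMO of partner A to the LUMO of partner B at B3LYP-D3(BJ)/def2-SVP, 9.1 eV.

Energies last. The setting, unless another is named: free energy (harmonic, 1 atm), ωB97M-V/def2-TZVP//B3LYP-D3(BJ)/def2-SVP, the gas phase, with a barrier measured from the complex of the two partners. Reshaping the partners comes next: the electronic distortion energy of partner A at B3LYP-D3(BJ)/def2-SVP in the gas phase, 29.8 kcal/mol, is larger than that of partner B, 11.3 kcal/mol. Against that stands an electronic interaction energy of -17.4 kcal/mol between the two distorted partners at the transition state at B3LYP-D3(BJ)/def2-SVP in the gas phase. For the overall step, the calculation has a reaction energy of -35.5 kcal/mol at ωB97M-V/def2-TZVP//B3LYP-D3(BJ)/def2-SVP in the gas phase, in free energy (harmonic, 1 atm), between the minima at the two ends of the path.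

Then the climb itself. One figure to note is a 23.6 kcal/mol barrier at B3LYP-D3(BJ)/def2-SVP in the gas phase, in electronic energy, above the separated molecules. The figure to judge is a 35.5 kcal/mol barrier at ωB97M-V/def2-TZVP//B3LYP-D3(BJ)/def2-SVP in the gas phase, in free energy (harmonic, 1 atm), above the complex of the two partners. The blind forecast of 32.0 kcal/mol for the barrier in free energy (harmonic, 1 atm) above the complex of the two partners at ωB97M-V/def2-TZVP//B3LYP-D3(BJ)/def2-SVP in the gas phase turned out 3.5 kcal/mol too low.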